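Look first at what the drawing gives you: `CC[c:5]1o[cH:6][cH:1][cH:7]1.FC(F)C[CH:2]=[O:4]>>CC[C@:5]12O[C@H:6]([CH:1]=[CH:7]1)[C@@H:2](CC(F)F)[O:4]2`. You have a furan with an ethyl group on C5, and an aldehyde whose chain ends in a difluoromethyl group. Which atoms react? C6 closes onto the carbonyl carbon C2 and C5 closes onto the carbonyl oxygen O4, so two bonds form. Now swap one group: the second member is `CO[c:5]1[cH:7][cH:1][cH:6]o1`, with a methoxy group in place of the ethyl group. Where does the change sit? On C5 itself, an atom that takes on a new bond.

What would you expect from the structures alone? The forecaster reasoned that the barrier would depend on how high the filled frontier orbital of the furan would sit and how well the group on C5 would carry positive charge. It expected the lone pair on the methoxy oxygen to lift that orbital and to carry that charge. The forecaster thought the ethyl group would offer only weak donation at C5. The forecaster concluded that the methoxy member would have the lower barrier and that a clear gap would separate the two.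

The level is ωB97M-V/def2-TZVP//B3LYP-D3(BJ)/def2-SVP in the gas phase, the energies are given in electronic energy and a barrier is counted from the separated molecules, unless something else is named. Each member's transition state is the exo one; the endo paths are not compared here. The blind forecast that the methoxy member would have the lower barrier holds: the barrier in electronic energy above the separated molecules at ωB97M-V/def2-TZVP//B3LYP-D3(BJ)/def2-SVP in the gas phase for the methoxy member, 14.0 kcal/mol, is lower than that for the ethyl member, 19.4 kcal/mol. On the size of the gap, the blind forecast of 4.0 kcal/mol for the gap by which the methoxy member would lie below the other, both barriers taken in electronic energy above the separated molecules at ωB97M-V/def2-TZVP//B3LYP-D3(BJ)/def2-SVP in the gas phase, came out 1.4 kcal/mol too small, which counts as a hit. Going from the ethyl group to the methoxy group, the barrier in electronic energy above the separated molecules at ωB97M-V/def2-TZVP//B3LYP-D3(BJ)/def2-SVP in the gas phase of the methoxy member lies 5.4 kcal/mol below that of the ethyl member.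

Now look at each transition state, one bond at a time. Where do you begin? At C5, the carbon that carries the changed group. The bond to ask about there is C5-O4, the link to the carbonyl oxygen. The bond orders are of Wiberg's kind, in the IAO basis, at B3LYP-D3(BJ)/def2-SVP. In the optimised structures, C5-O4 at the transition state of the methoxy member, 2.18 Å, is longer than that bond at the transition state of the ethyl member, 2.07 Å. How far has that bond come? The share of its change in bond order that C5-O4 has made at the transition state of the methoxy member, 27%, is smaller than that at the transition state of the ethyl member, 36%.

Then turn to C6-C2, the bond from the ring carbon on the other side of the ring oxygen to the carbonyl carbon. The calculation finds C6-C2 at 1.86 Å at the transition state of the ethyl member and C6-C2 at 1.83 Å at the transition state of the methoxy member. And its progress? The share of its change in bond order that C6-C2 has made at the transition state of the ethyl member, 63%, and that at the transition state of the methoxy member, 66%, are about the same.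

Now read the two bonds against each other inside each member. At the transition state of the ethyl member, C5-O4 is less advanced than C6-C2, and at the transition state of the methoxy member, C6-C2 is further along than C5-O4. Where on the path do these saddle points stand? The transition state is central in both members.

And where does the step end? In the calculation, the reaction energy in electronic energy between the separate, relaxed molecules of the two sides at ωB97M-V/def2-TZVP//B3LYP-D3(BJ)/def2-SVP in the gas phase for the methoxy member, -7.9 kcal/mol, is lower than that for the ethyl member, -4.0 kcal/mol. How far does the gap hang on the method? The barrier in electronic energy above the separated molecules at B3LYP-D3(BJ)/def2-SVP in the gas phase for the methoxy member, 11.2 kcal/mol, is lower than that for the ethyl member, 18.0 kcal/mol.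

Does the C5-O4 distance at the transition state go along with the barrier?

In this pair the lower barrier in electronic energy above the separated molecules at ωB97M-V/def2-TZVP//B3LYP-D3(BJ)/def2-SVP in the gas phase goes with the longer C5-O4 distance at the transition state.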